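A student asks: in this small molecule of silicon and sulfur, what is attached where, and which bonds are new once the step is complete?

Begin with the drawing, `C[Si-:1](C)[S@@H+:5]Cc1ccccc1Cl>>C[SiH:1](C)[S:5]Cc1ccccc1Cl`, and with what it places on the reacting atoms. Two methyl groups sit on Si1. On S5 sits a benzyl group, joined through its methylene carbon, and the benzene ring of that group carries a chlorine on the ring carbon next to the one bearing the methylene.

The step drawn here, read from left to right, is a shift of a hydrogen from sulfur to silicon in the Lewis adduct of a silylene with a single thiol molecule, the second half of the insertion into the S-H bond, computed in the gas phase.

Now take the two sides in turn. On the left stands one molecule, `C[Si-:1](C)[SH+:5]Cc1ccccc1Cl`, and it carries two formal charges: a negative one on Si1 and a positive one on S5. Si1 has three bonds as drawn and no hydrogen, while S5 has three bonds, one of them to H5. On the right stands one molecule again, `C[SiH:1](C)[S:5]Cc1ccccc1Cl`, and it carries no formal charge. There Si1 has four bonds as drawn and S5 has two. The new bond on the product side is Si1-H5, and the bond that is gone is S5-H5. H5 is the one atom that changes its partner, and the two formal charges of the left side are absent on the right.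

Throughout this class one molecule becomes another; the geometries, the harmonic frequencies and the energies all come from one level, B3LYP-D3(BJ)/def2-SVP in the gas phase; for both reaction energies the reactant side's energy is taken off the product side's: a difference between the reactant and the product, each at its lowest located minimum. This step's reaction energy is -50.9 kcal/mol in electronic energy and -50.2 kcal/mol with zero-point energy: a correction of +0.7 kcal/mol. Every vibration keeps some energy even at absolute zero, its zero-point energy, and the correction is the change of that energy; as many molecules leave as entered, and what changes is how stiff the vibrations are. Whatever the class, over 17,607 computed steps in which one molecule becomes another, the largest with 26 non-hydrogen atoms, the median correction is 0.0 kcal/mol, four in five from -0.9 kcal/mol to +1.9 kcal/mol; for a step whose class is not counted, that gives the rule by the count of molecules: the electronic reaction energy as it stands, margin 1.9 kcal/mol. For the 141 steps counted in this class alone the correction has a median of +0.8 kcal/mol and spans +0.7 kcal/mol to +1.0 kcal/mol in four cases of five; this step lies at the lower end of that range. To estimate the reaction energy with zero-point energy of a further step of this class, add 0.8 kcal/mol to its electronic reaction energy and allow a margin of 0.2 kcal/mol (how far that range reaches from its median: at least four in five of the counted steps stay within that margin); it is the correction's spread that the margin measures: how accurate the reaction energy is at this level is another matter. This step by the count of molecules: -50.9 kcal/mol unchanged, against -50.2 kcal/mol from the calculation, a gap of 0.7 kcal/mol, inside the count's margin of 1.9 kcal/mol. By the class's rule the estimate is -50.9 kcal/mol plus 0.8 kcal/mol, or -50.1 kcal/mol: a gap of 0.1 kcal/mol to the computed -50.2 kcal/mol, inside that rule's margin of 0.2 kcal/mol; here the class's rule comes nearer.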